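The reactant side as drawn has two molecules: a carbamic acid, whose central carbon bears an amino group, a hydroxyl group and a doubly bonded oxygen, and isopropanol, a secondary alcohol. The whole step is `N[C:7](O)=[O:5].C[CH:3](C)[OH:2]>>C[CH:3](C)[O:5][C:7](N)(O)[OH:2]`. In the drawing O2-C7 forms, C3-O5 forms and C3-O2 breaks, and the product is an isopropyl ether of a carbon bearing two hydroxyl groups and the amino group. In the calculation at the reactant end of the path the two partners lie side by side in one complex.

Atom by atom, the IAO charge, at B3LYP-D3(BJ)/def2-SVP, in e at the reactant end of the path, then at the transition state, then at the product end: C7 0.58, 0.63, 0.65; O5 -0.51, -0.63, -0.41; C3 0.12, 0.18, 0.12; O2 -0.54, -0.52, -0.55. O5 is the carbonyl oxygen of the carbamic acid and becomes the ether oxygen of the product, next to the isopropyl carbon C3; O5 is more negative at the transition state than at either end of the path: by 0.12 e than at the reactant end, by 0.22 e than at the product end. Taken together, the labelled atoms bear more charge, whatever its sign, at the transition state than at either end of the path.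

Bond by bond, the Wiberg order (IAO basis, at B3LYP-D3(BJ)/def2-SVP) at the reactant end of the path, the transition state, the product end: O2-C7 0.00, 0.72, 0.94; C3-O5 0.00, 0.26, 0.91; C3-O2 0.95, 0.32, 0.01; C7-O5 1.69, 1.28, 0.96. O2 is the hydroxyl oxygen of the alcohol, C7 the central carbon of the carbamic acid, and the reacting atoms form a ring of four atoms at the transition state; among the bonds that form or break the one furthest along at the transition state is O2-C7, which forms, at 76% of its change in bond order; the one least far along is C3-O5, which forms, at 28%. The synchronicity at the transition state is 0.75: it is counted only over the bonds that form or break (O2-C7, C3-O5 and C3-O2), not over those that only change their order, and 1 would mean that all of them have gone through the same share of their change in bond order. The Wiberg orders of an atom's own changing bonds, summed at the reactant end of the path, then at the transition state, then at the product end: O5 (C3-O5 and C7-O5): 1.69, 1.54, 1.87, with its lowest value at the transition state. Of every 100 labelled atoms, in the steps computed for this set as this one was, that have two or more changing bonds and are more negative at the transition state than at either end of the path, the sum of these bonds' orders is lowest at the transition state, by 0.10 or more against both ends, in 95, neither lowest nor highest by that much in 5, and highest in 0; O5 is one of the 95 with the lowest sum at the transition state.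

For this exchange of the isopropyl group between two oxygen atoms the calculation gives a barrier in electronic energy above the separated molecules at ωB97M-V/def2-TZVP//B3LYP-D3(BJ)/def2-SVP in the gas phase that comes to 77.5 kcal/mol.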